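`Cl[C:7]#[N+:9][O-:5].C/[CH:8]=[N:4]/c1ccc(F)cc1`

The ring to watch has five atoms: C7, N9 and O5 from one molecule, N4 and C8 from the other, drawn with labels in `Cl[C:7]#[N+:9][O-:5].C/[CH:8]=[N:4]/c1ccc(F)cc1>>C[C@H:8]1[O:5][N:9]=[C:7](Cl)[N:4]1c1ccc(F)cc1`. Two new bonds close it, C7-N4 and O5-C8. On the way C7-N9 goes from triple to double as drawn, N4-C8 drops to a single bond, and the formal charges on N9 and O5 are gone from the product.

The molecule `C/[CH:8]=[N:4]/c1ccc(F)cc1` is common to both reactions, with a methyl group on C8 and a fluorophenyl ring on N4. The one change is the group on C7: the chloro member starts from `[O-][N+]#CCl`, the hydrogen member from `C#[N+][O-]`. That group sits directly on an atom that gains a new bond.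

Three things to ask of that swap. What does it do to the barrier? What happens at C7 and at the two new bonds at the transition state? Where does the step end?

A word on the ground rules: here the level is ωB97M-V/def2-TZVP//B3LYP-D3(BJ)/def2-SVP in the gas phase, energies are told in electronic energy and a barrier is measured from the separated molecules, save where something else is named. Now the barrier. Going from the hydrogen member to the chloro member lowers the barrier in electronic energy above the separated molecules at ωB97M-V/def2-TZVP//B3LYP-D3(BJ)/def2-SVP in the gas phase by 6.0 kcal/mol, from 11.6 kcal/mol to 5.6 kcal/mol. For comparison, the barrier in electronic energy above the separated molecules at B3LYP-D3(BJ)/def2-SVP in the gas phase for the chloro member, 1.2 kcal/mol, is lower than that for the hydrogen member, 8.0 kcal/mol.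

Now the transition states, atom by atom. The bond orders are of Wiberg's kind, in the IAO basis and the charges are IAO charges, at B3LYP-D3(BJ)/def2-SVP. On the overall shape of the step, the transition state is early in both members. The group that was swapped stands on C7. The bond to ask about next is C7-N4, the one that C7 forms with N4. How long is it at the saddle point? In the calculation, C7-N4 at the transition state of the hydrogen member, 1.99 Å, is shorter than that bond at the transition state of the chloro member, 2.05 Å. Then the other new bond, O5-C8, and the atoms around it. Here the two members are about the same in the O5-C8 distance, the charge on O5, the charge on N4 and the charge on C8, all at the transition state.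

Back to C7, the atom that carries the change: what charge does it bear at the saddle point? For this atom, the charge on C7 at the transition state of the hydrogen member, -0.09 e, is more negative than that at the transition state of the chloro member, -0.02 e.

Where does each reaction end up? Both close to the ring, with the group still on C7: `C[C@H]1ON=C(Cl)N1c1ccc(F)cc1` for the chloro member and `C[C@@H]1ON=CN1c1ccc(F)cc1` for the hydrogen member. Set side by side, the reaction energy in electronic energy between the separate, relaxed molecules of the two sides at ωB97M-V/def2-TZVP//B3LYP-D3(BJ)/def2-SVP in the gas phase for the chloro member, -52.9 kcal/mol, is lower than that for the hydrogen member, -43.6 kcal/mol.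

Does the C7-N4 distance go along with the barrier in this pair?

In this pair the lower barrier in electronic energy above the separated molecules at ωB97M-V/def2-TZVP//B3LYP-D3(BJ)/def2-SVP in the gas phase goes with the longer C7-N4 distance at the transition state.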